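Which bonds change in `C[B:2](C)[CH2:8]/[CH:5]=[CH:4]/c1ccoc1>>C[B:2](C)[C@@H:4](c1ccoc1)[CH:5]=[CH2:8]`, and what do I allow for on the barrier of a next step like it?

B2-C4 has to be made and B2-C8 has to be broken. As drawn, from left to right, this step is a 1,3-borotropic shift of an allylboron compound.

Take the reactant and read along its chain. B2 is a neutral, three-coordinate boron: it carries two methyl groups and C8, and those three carbons are all it is bonded to. C8 is a methylene carbon, bonded to B2 and C5. C5 bears one hydrogen and is joined to C4 by the drawn double bond. C4 bears one hydrogen and the furan ring, a five-membered ring with one oxygen; the ring carbon that bears the chain is not bonded to that oxygen. Boron therefore stands at one end of a three-carbon chain, and C4, at the other end, is the carbon that has to take it up. C5 has no bond to boron on either side of the arrow.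

Two further bonds change in the same step: C8-C5 rises to a double bond, and C5-C4 drops to a single bond. The two methyl groups stay on B2 as drawn, and the furan ring stays on C4.

In the product, C4 bears B2, the furan ring, one hydrogen and a new vinyl group made of C5 and C8, with C8 as its methylene end. With these four different groups, C4 is a stereocentre as drawn.

Geometries from B3LYP-D3(BJ)/def2-SVP; on them electronic energies in the gas phase, barriers from the reactant at its lowest located minimum. This step's barrier is 20.0 kcal/mol at B3LYP/def2-SVP and 17.3 kcal/mol at B3LYP-D3(BJ)/def2-SVP: it moves by -2.7 kcal/mol. For that change the class's median is -2.2 kcal/mol over 131 steps computed alike; eight of ten lie between -3.0 kcal/mol and -1.4 kcal/mol; this step lies inside that span. The barrier at B3LYP/def2-SVP with the class's median added came within 0.8 kcal/mol of the barrier at B3LYP-D3(BJ)/def2-SVP in eight of ten or more of these steps: allow for as much on a next step of the class. For this step too the sum came within the allowance: 17.8 kcal/mol, 0.5 kcal/mol from its barrier at B3LYP-D3(BJ)/def2-SVP; with nothing added the two barriers lie 2.7 kcal/mol apart; this step is one of the 131 steps counted.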